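The ethyl member: `[CH:7]#[N+:5][CH2-:1].CCN(C)[C:6]#[N:9]>>CCN(C)[C:6]1=[N:9][CH2:1][N:5]=[CH:7]1`

The isopropyl member: `[CH:7]#[N+:5][CH2-:1].CC(C)N(C)[C:6]#[N:9]>>CC(C)N(C)[C:6]1=[N:9][CH2:1][N:5]=[CH:7]1`

The two reactions shown share their class: either one, taken from left to right as drawn, is a 1,3-dipolar cycloaddition of a nitrile ylide to a cyano group.

Both the ethyl member and the isopropyl member have the same nitrile ylide on the left-hand side: C7 is its carbon end with one hydrogen, N5 its central nitrogen and C1 its methylene end. N5 carries the formal positive charge and C1 the formal negative one. The second molecule on the left-hand side in each member has a cyano group, C6 triple-bonded to N9, and C6 is attached to an amino nitrogen. The right-hand side of each reaction is a single molecule with a five-membered ring and no formal charges. In ring order its atoms are C6, N9, C1, N5 and C7. C7-C6 and C1-N9 are the two new bonds. No link between two atoms is gone. C6-N9 is triple on the left-hand side and double on the right-hand side, and the triple bond from the ylide's carbon end to its central nitrogen appears as a double bond in the ring. The one changed group stands on the amino nitrogen: ethyl in the ethyl member, isopropyl in the isopropyl member. That nitrogen is bonded to C6, which places the changed group next to C6, one atom away from it, on both sides of each reaction.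

Structures are not part of the comparison: reactants and products are those of B3LYP-D3(BJ)/def2-SVP, and so are the harmonic frequencies; a difference of 1.0 kcal/mol or less is too close to call; above that, the lower reaction energy is the more negative or less positive one; a reaction energy is, for both members, the difference between the separate, relaxed molecules of the two sides, left-hand side subtracted from right-hand side; the four reaction energies are computed at B3LYP-D3(BJ)/def2-SVP for the gas phase; the conditions behind a free energy are an ideal gas at 1 atm for each molecule, and 298.15 K; where two molecules become one, the free motion of two is traded for vibration in one, and the entropy so lost puts the reaction energy in free energy above the electronic one.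

In electronic energy the reaction energy of the ethyl member is -70.0 kcal/mol and that of the isopropyl member -68.3 kcal/mol; the ethyl member's reaction energy is the lower of the two, by 1.7 kcal/mol.

In free energy, -51.1 kcal/mol is computed as the reaction energy of the ethyl member, -49.7 kcal/mol as that of the isopropyl member; the two differ by 1.4 kcal/mol, with the ethyl member the lower.

The isopropyl member's reaction energy less the ethyl member's equals the energy of an exchange on paper, in which the isopropyl member's reaction runs forwards and the ethyl member's backwards.

Between electronic energy and free energy the shifts in reaction energy are +18.9 kcal/mol for the ethyl member, +18.6 kcal/mol for the isopropyl member; the difference reads +1.7 kcal/mol in electronic energy and +1.4 kcal/mol in free energy and so changes by 0.3 kcal/mol.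

In this class, where 38 pairs of 30 reactions are counted, signs aside, the median is 18.7 kcal/mol for a reaction energy's shift and 0.7 kcal/mol for a difference's change, and 1.4 kcal/mol bounds the change in eight pairs out of ten; 27 pairs can be ranked in electronic energy, and in free energy the ranking is unchanged in 24, reversed in 1 and lost, as too close, in 2; that count includes this pair.

In the case of one more pair from this class, estimate the difference in free energy by the one in electronic energy; eight times out of ten the two lie within 1.4 kcal/mol; the ranking is kept in 24 of 27 ranked pairs; one reaction energy alone shifts by 18.7 kcal/mol in the median, at least double the 0.7 kcal/mol of a difference; the counts compare one setting with the other and give no verdict on the harmonic treatment.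

For this pair the rule is off by 0.3 kcal/mol, a miss within the 1.4 kcal/mol that covers eight pairs in ten; and the ethyl member keeps the lower reaction energy from electronic energy to free energy.

How often such an estimate holds was counted on some computed cases of the class; for further cases it may hold less often.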